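Which bonds have to be made and broken, and between which named atoms, in `C=C[CH:5](N)[OH:8]>>C=C[C:5](N)=[O:8].[H][H]`? Sorted by what happens to the bonds, this step stands with steps that start from one molecule, from two public data sets, recomputed alike, in which likewise a hydrogen-hydrogen bond forms, a carbon-hydrogen bond breaks, a hydrogen-oxygen bond breaks and a carbon-oxygen single bond becomes a double bond. Of a structure only the changing bonds, and which of them have an atom in common, decide on membership; 9 non-hydrogen atoms is the largest member's size.

One bond forms: H8-H5. Two bonds break: C5-H5 and O8-H8. C5-O8, a single bond in the drawn reactant, rises to a double bond.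

What is the molecule that carries these atoms? It is a three-carbon alcohol with a terminal carbon-carbon double bond. C5 is the saturated carbon of the chain, and it holds four substituents: the vinyl group, the amino group, H5 and O8. O8 is a hydroxyl oxygen, bonded to C5 and H8.

Where do the two hydrogens stand in the drawing? H5 sits on C5 and H8 sits on O8, and these two carriers are directly bonded to each other. At the saddle point the reacting atoms form a ring of four atoms, running C5, O8, H8, H5.

What comes out? Two molecules separate. One is acrylamide, in which C5 bears the vinyl group, the amino group and a double bond to O8, and O8 is bound to C5 alone. The other is a molecule of dihydrogen, made of H8 and H5.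

Both barriers are electronic energies in the gas phase, counted from the minimum at the reactant end of the path, on geometries from B3LYP-D3(BJ)/def2-SVP.

This step's barrier is 71.6 kcal/mol at M06-2X/def2-TZVP and 69.1 kcal/mol at ωB97M-V/def2-TZVP: it moves by -2.5 kcal/mol. The 106 steps of its class computed alike show -1.8 kcal/mol in the median for that change, eight of ten between -2.7 kcal/mol and -1.4 kcal/mol: this step lies inside that span. For a next step of this class computed alike, add the class's median to its barrier at M06-2X/def2-TZVP and allow 0.9 kcal/mol either way for the barrier at ωB97M-V/def2-TZVP: eight of ten or more of the counted steps lay inside. Left as it stands, this step's 71.6 kcal/mol at M06-2X/def2-TZVP lies 2.5 kcal/mol from its barrier at ωB97M-V/def2-TZVP; adding the median gives 69.8 kcal/mol and leaves 0.7 kcal/mol: within the allowance. This step belongs to the 106 steps counted.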